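Bonds to make and break, by label, in `C/[CH:1]=[C:3](/C)[CH:8]=[C:6](N)N>>C[CH:1]1[C:6](N)(N)[CH:8]=[C:3]1C`: C6-C1 is the one to make, and the bonds to rework are C3-C1, C6-C8 and C3-C8. Sorted by what happens to the bonds, this step stands with steps that start from one molecule, from a public data set, recomputed alike, in which likewise a carbon-carbon bond forms, a carbon-carbon single bond becomes a double bond and two carbon-carbon double bonds become single bonds. For the class it counts which bonds change and which of them share an atom, nothing else in the molecule; no member has more than 10 non-hydrogen atoms. The reactant is an open-chain conjugated diene whose four chain carbons run C1, C3, C8, C6, with double bonds at C3-C1 and C6-C8 and a single bond at C3-C8 between them. C1 is one end of that chain and carries a methyl group and one hydrogen. C6 is the other end and carries two amino groups. C3 carries a methyl group, and C8 carries one hydrogen. Going over to the product, C6-C1 forms and joins the two chain ends. C3-C1 drops to a single bond, C6-C8 drops to a single bond, and C3-C8 rises to a double bond. New in the product is a cyclobutene ring of four carbons. C6 is now a saturated ring carbon bearing both amino groups, and C1 is a saturated ring carbon bearing its methyl group and hydrogen. The geometries come from B3LYP-D3(BJ)/def2-SVP; the barriers, electronic energies in the gas phase, count from the minimum at the reactant end of the path. 47.2 kcal/mol at B3LYP/def2-SVP, 46.7 kcal/mol at B3LYP-D3(BJ)/def2-SVP: this step's barrier moves by -0.5 kcal/mol between the two. Among the 388 steps of its class computed alike the median move is -0.5 kcal/mol; between -1.2 kcal/mol and +0.1 kcal/mol lie eight of ten: this step lies inside that span. In the median the class hardly moves, by -0.5 kcal/mol: what matters is the allowance; what carries over to a next step computed alike is the barrier at B3LYP/def2-SVP plus the class's median, with an allowance of 0.7 kcal/mol, as an estimate of the barrier at B3LYP-D3(BJ)/def2-SVP: eight of ten or more of the counted steps lay inside. If nothing is added, this step's barrier at B3LYP/def2-SVP is 0.5 kcal/mol off the one at B3LYP-D3(BJ)/def2-SVP; the class's median added gives a sum of 46.7 kcal/mol, 0.0 kcal/mol away: within the allowance. This step belongs to the 388 steps counted.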